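Let us start at the board with `CC1(C)CC(=O)[N-:3]/[N+:9]1=[CH:5]/C.C[N:6]=[CH2:8]>>CC1(C)CC(=O)[N:3]2[N:9]1[C@@H:5](C)[CH2:8][N:6]2C`. Look at what sits on the reacting atoms of the left-hand ring. N3 carries the formal negative charge and is bonded to the carbonyl carbon of the five-membered ring. N9 carries the formal positive charge; its ring neighbours are N3 and the carbon with the two methyl groups. Outside the ring, N9 is double-bonded to C5, and C5 bears one methyl group and one hydrogen. In the partner, C8 is a bare methylene end, and N6 carries one methyl group.

Now read across the arrow. Two bonds form, C5-C8 and N3-N6. C5-N9 drops to a single bond, and C8-N6 drops to a single bond. In the product, N3, N9, C5, C8 and N6 make up a second five-membered ring, and the two rings share N3 and N9.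

As drawn, from left to right, this step is a 1,3-dipolar cycloaddition of an azomethine imine to an imine. This way round is one of two ways in which these two partners could add; calculation alone does not settle which way such partners take in an experiment.

The saddle point we have here is the exo one. It and the minima on both sides were optimised at B3LYP-D3(BJ)/def2-SVP, and M06-2X/6-31G(d) and ωB97X-D/6-311+G(d,p) enter as single points on those geometries. What does leaving the geometry's own level do to the barrier? How high is the barrier at each level? And what energy separates the two sides of the arrow?

The level is B3LYP-D3(BJ)/def2-SVP in the gas phase, the energies are given in electronic energy and a barrier is counted from the separated molecules, unless something else is named. We take the single points in turn. In electronic energy in the gas phase, the change from B3LYP-D3(BJ)/def2-SVP to M06-2X/6-31G(d)//B3LYP-D3(BJ)/def2-SVP raises the barrier, counted from the separated molecules, by 2.2 kcal/mol. For the second single point, in electronic energy in the gas phase, the change from B3LYP-D3(BJ)/def2-SVP to ωB97X-D/6-311+G(d,p)//B3LYP-D3(BJ)/def2-SVP raises the barrier, counted from the separated molecules, by 5.0 kcal/mol.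

Now we write down the heights themselves. For the step that joins C5 to C8 and N3 to N6, the barrier in electronic energy above the separated molecules in the gas phase, always with the saddle point and the minima on both sides as optimised at B3LYP-D3(BJ)/def2-SVP, comes to 7.8 kcal/mol at B3LYP-D3(BJ)/def2-SVP, 10.0 kcal/mol at M06-2X/6-31G(d) and 12.8 kcal/mol at ωB97X-D/6-311+G(d,p).

That leaves the two ends of the step, taken in the same order of levels. The calculation assigns the step a reaction energy that comes to -17.2 kcal/mol between the separate, relaxed molecules of the two sides, in electronic energy at B3LYP-D3(BJ)/def2-SVP in the gas phase. On the next line of the board we write a reaction energy that comes to -21.0 kcal/mol between the separate, relaxed molecules of the two sides, in electronic energy at M06-2X/6-31G(d)//B3LYP-D3(BJ)/def2-SVP in the gas phase. The line beneath it carries a reaction energy that comes to -18.6 kcal/mol between the separate, relaxed molecules of the two sides, in electronic energy at ωB97X-D/6-311+G(d,p)//B3LYP-D3(BJ)/def2-SVP in the gas phase.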